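Six carbon atoms form the ring of reacting atoms at the saddle point, and the doubter in me wants each of them named before any energy is quoted. Start from `CCOC(=O)/[CH:6]=[CH:7]/[CH2:8][CH2:1]/[CH:3]=[CH:4]/C`. The chain runs C6, C7, C8, C1, C3, C4, with the ester group on C6 and a methyl group on C4. In the product `CCOC(=O)[C@H:6]([C@H:4](C)[CH:3]=[CH2:1])[CH:7]=[CH2:8]` the two ends of that chain are joined: C4-C6 forms. The middle link C1-C8 breaks. C3-C1 rises to a double bond, and C8-C7 rises to a double bond as well. C4-C3 drops to a single bond, and C7-C6 drops to a single bond. One bond forms and one breaks, then, and C4 and C6 become stereocentres. In the calculation the ring at the saddle point has the boat shape, with the ester carbonyl group s-cis to the reacting C7-C6 double bond.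

What must be fixed before a barrier can mean anything? The convention: energies are given in electronic energy at B3LYP-D3(BJ)/def2-SVP in the gas phase, unless something else is named, and a barrier is counted from the reactant at its lowest located minimum. The geometries were optimised at B3LYP-D3(BJ)/def2-SVP, and each other level is a single point on those structures.

How high is the barrier, and how does the number depend on the level that is asked? As computed, keeping the structures of the saddle point and of the minima on both sides as B3LYP-D3(BJ)/def2-SVP gave them, the barrier in electronic energy above the reactant at its lowest located minimum in the gas phase is 37.8 kcal/mol at B3LYP-D3(BJ)/def2-SVP, 44.8 kcal/mol at M06-2X/6-31G(d) and 46.9 kcal/mol at ωB97X-D/def2-SVP.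

What does the reaction energy look like? At the geometry's own level the calculation finds a 5.6 kcal/mol reaction energy in electronic energy between the separate, relaxed molecules of the two sides at B3LYP-D3(BJ)/def2-SVP in the gas phase. The next level in turn yields a 4.6 kcal/mol reaction energy in electronic energy between the separate, relaxed molecules of the two sides at M06-2X/6-31G(d)//B3LYP-D3(BJ)/def2-SVP in the gas phase. The third one has a 5.0 kcal/mol reaction energy in electronic energy between the separate, relaxed molecules of the two sides at ωB97X-D/def2-SVP//B3LYP-D3(BJ)/def2-SVP in the gas phase.

By how much does each barrier differ from that of the geometry's own level? For this saddle point, in electronic energy in the gas phase, the change from B3LYP-D3(BJ)/def2-SVP to M06-2X/6-31G(d)//B3LYP-D3(BJ)/def2-SVP raises the barrier, counted from the reactant at its lowest located minimum, by 7.0 kcal/mol. For the remaining level, in electronic energy in the gas phase, the change from B3LYP-D3(BJ)/def2-SVP to ωB97X-D/def2-SVP//B3LYP-D3(BJ)/def2-SVP raises the barrier, counted from the reactant at its lowest located minimum, by 9.1 kcal/mol.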